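Question: for the step `CCC[CH2:7][C:8]#[N:2]>>CCC[CH2:7][N+:2]#[C-:8]`, how high is the barrier, how long are the two changing bonds at the transition state, and where on the path does the transition state lie?

On seeing the structures, the forecaster pictured the butyl group sliding across a cyano group that would stay whole throughout. The drawn structures show what has to happen. In the reactant `CCC[CH2:7][C:8]#[N:2]` the methylene carbon C7 is bonded to C8, the carbon of the cyano group. In the product `[C-:8]#[N+:2][CH2:7]CCC` the same C7 is bonded to N2, which now bears a formal positive charge, while C8 bears a formal negative charge. C7-C8 breaks and C7-N2 forms, and the three reacting atoms make up a ring of three atoms at the transition state.

The forecaster reasoned that C7 would bridge the cyano group side-on, roughly equidistant from C8 and N2. It reasoned that the old bond would have to be given up almost wholly ahead of the making of the new one, and that the barrier should therefore be high. The forecaster thought that the propyl chain on C7 would steady a positive charge growing on the migrating carbon, and that this should take something off the barrier. For the geometry, both partial bonds were expected to be stretched, with C7 expected to stay closer to the carbon end that it leaves. The forecaster argued that the product should lie above the reactant in energy, and that this might push the saddle point toward the product side. It reasoned that a bridged ring of three atoms should nevertheless be close to symmetric, and it guessed a central transition state.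

Now the calculation, geometry ahead of energy. The path starts from a C7-C8 distance of 1.46 Å at the reactant end of the path and ends at a C7-N2 distance of 1.42 Å at the product end of the path. At the saddle point the calculation gives 1.86 Å for C7-N2 and 1.81 Å for C7-C8 at the transition state. A word on terms is needed here: by bond order is meant the Wiberg bond order in the IAO basis, by charge the IAO charge, at B3LYP-D3(BJ)/def2-SVP. The calculation finds C7-C8 with a bond order of 0.54 at the transition state and C7-N2 with a bond order of 0.45. The guess that the old bond would be almost wholly given up first does not hold: the two bonds change more nearly in step. As a measure of the position on the path, the two forming and breaking bonds have made 47% of their change in bond order on average. The migrating carbon carries -0.27 e on C7 at the reactant end of the path and -0.12 e on C7 at the transition state. As for the course of the path, along the path the bonds change in one stage.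

The energies need a convention: unless something else is named, an energy here is an electronic energy at M06-2X/def2-TZVP on geometries from B3LYP-D3(BJ)/def2-SVP in the gas phase, and a barrier is counted from the minimum at the reactant end of the path. The calculation gives a barrier of 59.3 kcal/mol in electronic energy above the minimum at the reactant end of the path at M06-2X/def2-TZVP//B3LYP-D3(BJ)/def2-SVP in the gas phase. Between the two ends it gives a reaction energy of 20.2 kcal/mol in electronic energy between the minima at the two ends of the path at M06-2X/def2-TZVP//B3LYP-D3(BJ)/def2-SVP in the gas phase.

The verdicts follow, guess by guess. On the breaking bond: the blind forecast of 1.85 Å for C7-C8 at the transition state came out 0.04 Å too long, which counts as a hit. On the forming bond: the forecast of 1.95 Å for C7-N2 came out 0.09 Å too long, which counts as a hit. On the place of the saddle point: the blind forecast that the transition state would be central holds: the saddle point is central. On the height of the climb: the blind forecast of 40.0 kcal/mol for the barrier in electronic energy above the minimum at the reactant end of the path at M06-2X/def2-TZVP//B3LYP-D3(BJ)/def2-SVP in the gas phase came out 19.3 kcal/mol too low.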